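How do I read the step `C[C:6](=[O:8])[C@H:4](C(F)F)[SiH3:7]>>C/[C:6]([O:8][SiH3:7])=[CH:4]\C(F)F`, atom by atom?

Start with the bonds: Si7-O8 has to form and Si7-C4 has to break. As drawn, from left to right, this step is a 1,3-shift of a silyl group from carbon to oxygen. On the left stands a ketone, `C[C:6](=[O:8])[C@@H:4]([SiH3:7])C(F)F`. Its C6 carries a methyl group and a double bond to O8, and it is joined to C4. C4 is a stereocentre with four different substituents: a hydrogen, a difluoromethyl group, the silyl group with Si7 and its three hydrogens, and C6. On the right stands a silyl enol ether, `C/[C:6](=[CH:4]\C(F)F)[O:8][SiH3:7]`. O8 bridges C6 and Si7 there, C6-O8 drops to a single bond, and C4-C6 rises to a double bond. The stereocentre at C4 is gone: this carbon has three neighbours in the product.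

Reaction energies are differences between the reactant and the product, each at its lowest located minimum; the geometries come from B3LYP-D3(BJ)/def2-SVP and stay the same at both levels; electronic energies in the gas phase are used throughout. This step's reaction energy is -6.3 kcal/mol at B3LYP/def2-SVP and -5.1 kcal/mol at B3LYP-D3(BJ)/def2-SVP: the reaction energy shifts by +1.2 kcal/mol. For this class (203 counted steps), the same change of level shifts the reaction energy by +1.4 kcal/mol in the median, by +0.2 kcal/mol to +2.8 kcal/mol in eight of ten; this step, one of those counted, lies inside that span. With a further step of this class in hand, the estimate of the reaction energy at B3LYP-D3(BJ)/def2-SVP is the value at B3LYP/def2-SVP plus 1.4 kcal/mol, give or take 1.4 kcal/mol, that span's farthest reach from its median; it is the shift's spread that the margin measures: how near either level comes to the true value is another matter. Applied to this step, the rule turns -6.3 kcal/mol into -4.9 kcal/mol (plus 1.4 kcal/mol); at B3LYP-D3(BJ)/def2-SVP the calculation gives -5.1 kcal/mol, 0.2 kcal/mol away, inside the margin.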